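`CS[C:9](=[S:8])[O:6][C@H:3](C)[CH2:1]C(C)C>>CS[C:9]([SH:8])=[O:6].CC(C)/[CH:1]=[CH:3]\C`

`CS[C:9](=[S:8])[O:6][C@@H:3](C)[CH2:1]C#N>>CS[C:9]([SH:8])=[O:6].C/[CH:3]=[CH:1]\C#N`

As drawn, from left to right, either reaction is a Chugaev elimination.

The one change is the group on C3: the isobutyl member carries an isobutyl group there, the cyanomethyl member a cyanomethyl group. Each reactant is a methyl xanthate of a secondary alcohol. C3 bears a methyl group, a hydrogen and O6, and O6 is joined to the thiocarbonyl carbon C9, which also holds S8 as its doubly bonded sulfur and a methylthio group. In each member the changed group is attached through its methylene carbon C1, which holds H1. Beyond C1 the two differ: C1 bears an isopropyl group in the isobutyl member and a cyano group in the cyanomethyl member. C1 and C3 are both reacting atoms. In both reactions H1-S8 forms, H1-C1 breaks and C3-O6 breaks. C1-C3 rises to a double bond, O6-C9 rises to a double bond and C9-S8 drops to a single bond. At the transition state the reacting atoms form a ring of six atoms: C1, C3, O6, C9, S8 and H1. The products are an alkene across C1 and C3, and a thiol in which C9 holds O6 as a carbonyl oxygen, the methylthio group and S8.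

Gaps of 1.0 kcal/mol or less are left uncalled; electronic energy and the level B3LYP-D3(BJ)/def2-SVP apply to every barrier here; each structure is the one optimised in the gas phase, with the solvent model added by a single-point calculation; either member's barrier starts from the reactant at its lowest located minimum.

In the gas phase the barrier is 36.2 kcal/mol for the isobutyl member and 36.2 kcal/mol for the cyanomethyl member; to the tenth there is no gap: too close to call.

The barriers in a conductor-like polarizable continuum model of acetonitrile are 33.0 kcal/mol for the isobutyl member and 34.5 kcal/mol for the cyanomethyl member; between the two lies a gap of 1.5 kcal/mol, the isobutyl member being the lower.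

Set against the gas phase, the conductor-like model of acetonitrile moves the isobutyl member's barrier by -3.2 kcal/mol and the cyanomethyl member's by -1.7 kcal/mol; taken as the cyanomethyl member's barrier less the isobutyl member's, the gap is 0.0 kcal/mol in the gas phase and +1.5 kcal/mol in the conductor-like model of acetonitrile, a move of 1.5 kcal/mol.

With 117 pairs of 137 reactions of this class counted, the median size of a barrier's move is 1.6 kcal/mol, that of a gap's move 0.6 kcal/mol; 1.4 kcal/mol or less is the move of eight gaps in ten; the order that is called in the gas phase, in 85 pairs, stands in the conductor-like model of acetonitrile in 73, is turned round in none and is too close to call in 12; this pair is among those counted.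

Should a further pair of this class come up, carry the gap over from the gas phase to the conductor-like model of acetonitrile unchanged and allow 1.4 kcal/mol, which covers eight cases of ten; a barrier by itself moves by 1.6 kcal/mol in the median, at least twice as far as a gap (0.6 kcal/mol); these numbers are on the change of medium alone, not on how true the continuum model is.

For this pair the gap's move is 1.5 kcal/mol: beyond the 1.4 kcal/mol that covers eight cases of ten; in the gas phase the two are too close to call; in the conductor-like model of acetonitrile the isobutyl member has the lower barrier.

How often such an estimate holds was counted on some computed cases of the class; for further cases it may hold less often.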